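Fluorine stands close to the reacting atoms in both molecules. In the ketene `O=[C:2]=[CH:1]F`, a single fluorine and a hydrogen sit on C1, next to C2, which carries the ketene oxygen. In the aldehyde `[O:7]=[CH:6]C(F)(F)F`, the trifluoromethyl group and a hydrogen sit on C6, the carbon doubly bonded to O7. Two bonds form, C1-C6 and C2-O7. C1-C2 drops to a single bond, and C6-O7 drops to a single bond. The product `O=C1O[C@@H](C(F)(F)F)[C@@H]1F` contains a four-membered ring of three carbons and one oxygen, with the fluorine and the trifluoromethyl group on neighbouring ring carbons.

The saddle point of this step and the minima on both sides were optimised at B3LYP-D3(BJ)/def2-SVP; every other level discussed here is a single point on those geometries. How high is the barrier at the geometry's own level, and what do the other levels give? The level is B3LYP-D3(BJ)/def2-SVP in the gas phase and the energies are given in electronic energy, unless something else is named; a barrier is counted from the separated molecules. The calculation gives a barrier of 7.3 kcal/mol in electronic energy above the separated molecules at B3LYP-D3(BJ)/def2-SVP in the gas phase. The opening single point, in the same basis set, yields a barrier of 11.6 kcal/mol in electronic energy above the separated molecules at B3LYP/def2-SVP//B3LYP-D3(BJ)/def2-SVP in the gas phase. A change of basis set brings a barrier of 5.2 kcal/mol in electronic energy above the separated molecules at B3LYP-D3(BJ)/6-31G(d)//B3LYP-D3(BJ)/def2-SVP in the gas phase. The next basis set in the series brings a barrier of 9.8 kcal/mol in electronic energy above the separated molecules at B3LYP-D3(BJ)/def2-TZVP//B3LYP-D3(BJ)/def2-SVP in the gas phase. The remaining single point comes to a barrier of 11.1 kcal/mol in electronic energy above the separated molecules at ωB97M-V/def2-TZVP//B3LYP-D3(BJ)/def2-SVP in the gas phase.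

Now the reaction energies, in the same sequence of levels. The geometry's own level has a -49.0 kcal/mol reaction energy in electronic energy between the separate, relaxed molecules of the two sides at B3LYP-D3(BJ)/def2-SVP in the gas phase. Next stands a -45.2 kcal/mol reaction energy in electronic energy between the separate, relaxed molecules of the two sides at B3LYP/def2-SVP//B3LYP-D3(BJ)/def2-SVP in the gas phase. The change of basis set brings a -50.2 kcal/mol reaction energy in electronic energy between the separate, relaxed molecules of the two sides at B3LYP-D3(BJ)/6-31G(d)//B3LYP-D3(BJ)/def2-SVP in the gas phase. The following entry is a -42.3 kcal/mol reaction energy in electronic energy between the separate, relaxed molecules of the two sides at B3LYP-D3(BJ)/def2-TZVP//B3LYP-D3(BJ)/def2-SVP in the gas phase. The series closes with a -49.3 kcal/mol reaction energy in electronic energy between the separate, relaxed molecules of the two sides at ωB97M-V/def2-TZVP//B3LYP-D3(BJ)/def2-SVP in the gas phase.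

How far, then, does each single point stand from the geometry's own level for the barrier? The dispersion term comes in the opening comparison: at B3LYP-D3(BJ)/def2-SVP, in electronic energy, the D3(BJ) dispersion term lowers the barrier, counted from the separated molecules, by 4.4 kcal/mol. Among the basis sets, in electronic energy in the gas phase, the change from B3LYP-D3(BJ)/def2-SVP to B3LYP-D3(BJ)/6-31G(d)//B3LYP-D3(BJ)/def2-SVP lowers the barrier, counted from the separated molecules, by 2.0 kcal/mol. For the next basis set, in electronic energy in the gas phase, the change from B3LYP-D3(BJ)/def2-SVP to B3LYP-D3(BJ)/def2-TZVP//B3LYP-D3(BJ)/def2-SVP raises the barrier, counted from the separated molecules, by 2.5 kcal/mol. Finally, in electronic energy in the gas phase, the change from B3LYP-D3(BJ)/def2-SVP to ωB97M-V/def2-TZVP//B3LYP-D3(BJ)/def2-SVP raises the barrier, counted from the separated molecules, by 3.8 kcal/mol.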